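`CCC[C:3]1=[CH:9][CH2:4][O:8][S@@:1](=O)[CH2:2]1`

Let us begin with the ring of atoms in which the bonds change, and walk round it on the board: S1, C2, C3, C9, C4, O8, and back to S1. That makes six atoms. Here is the step as we draw it: `CCC[C:3]1=[CH:9][CH2:4][O:8][S@@:1](=O)[CH2:2]1>>CCC[C:3]([CH:9]=[CH2:4])=[CH2:2].O=[S:1]=[O:8]`. The step drawn here, read from left to right, is a retro-hetero-Diels-Alder loss of sulfur dioxide from a sultine to a diene.

Let us read the left side slowly. S1 sits between C2 and O8, and it carries a second oxygen outside the ring. C2 and C4 are methylene carbons. C3 bears the propyl chain and shares the ring double bond with C9. On the right side we find `[CH2:4]=[CH:9][C:3](=[CH2:2])CCC` and `O=[S:1]=[O:8]`, so the ring has come apart into two molecules. Two bonds break, C2-S1 and C4-O8, and these are the two cuts we mark on the ring. The rest of the drawing is a reshuffling of the bonds that remain: C2-C3 rises to a double bond, C9-C4 rises to a double bond, C3-C9 drops to a single bond, and O8-S1 rises to a double bond. S1 keeps both of its oxygens, and the carbons C2, C3, C9 and C4 stay joined in that sequence.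

For energies and bond orders we need our conventions on the board. The level is B3LYP-D3(BJ)/def2-SVP in the gas phase and the energies are given in electronic energy, unless something else is named; a barrier is counted from the minimum at the reactant end of the path. Bond orders are Wiberg bond orders in the IAO basis and charges are IAO charges.

Now we follow the path from the reactant end, with our eyes on the two bonds that break. How long are C2-S1 and C4-O8 on the climb, what are their bond orders there, and how high is the energy? At 25% of the stretch of the path in which the bonds change the electronic energy at B3LYP-D3(BJ)/def2-SVP in the gas phase is 9.7 kcal/mol above the minimum at the reactant end of the path, with C2-S1 at 2.04 Å (bond order 0.68), C4-O8 at 1.61 Å (0.79).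

The climb goes on, and C2-S1 and C4-O8 stay on the board. Where does the transition state lie? The transition state lies at 50% of the stretch of the path in which the bonds change. How high does it stand? The calculation gives a barrier of 19.0 kcal/mol in electronic energy above the minimum at the reactant end of the path at B3LYP-D3(BJ)/def2-SVP in the gas phase. Evaluated again on that geometry, the step has a barrier of 23.0 kcal/mol in electronic energy above the minimum at the reactant end of the path at ωB97M-V/def2-TZVP//B3LYP-D3(BJ)/def2-SVP in the gas phase. How far have the bond changes come at that saddle point? Judged by how far the bond changes have come at the transition state, 56% on average (under 40% early, over 60% late), the transition state is central; the per cent of the stretch says where it lies on the way, which is another measure. The path runs in one stage.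

Where do C2-S1 and C4-O8 stand near the close of the stretch in which the bonds change? At 99% of the stretch of the path in which the bonds change the electronic energy at B3LYP-D3(BJ)/def2-SVP in the gas phase is 10.2 kcal/mol above the minimum at the reactant end of the path, with C2-S1 at 2.69 Å (bond order 0.12), C4-O8 at 2.65 Å (0.05). The step as a whole comes out with an 8.3 kcal/mol reaction energy in electronic energy between the minima at the two ends of the path at B3LYP-D3(BJ)/def2-SVP in the gas phase.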